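The bonds to make and break, by their atom labels, come straight off the drawing: `C[N+:3](C)(C)[N-:9][C:1](=[O:8])[CH:6]1CCC1>>C[N:3](C)C.C1C[CH:6]([N:9]=[C:1]=[O:8])C1`. As drawn, from left to right, this step is a Curtius-type rearrangement of an N-acyl aminimide, the carbon group passing from the acyl carbon to nitrogen as the tertiary amine leaves.

On the product side C6-N9 is a new bond, while C6-C1 and N9-N3 are gone. C1-N9, single on the left, rises to a double bond on the right. The left side is one molecule, `C[N+:3](C)(C)[N-:9][C:1](=[O:8])[CH:6]1CCC1`, with formal charges on two neighbouring atoms: plus on N3 and minus on N9. N3 carries three methyl groups besides N9. N9 has two partners, N3 and C1, and bears no hydrogen. C1 is the carbonyl carbon, double-bonded to O8 and joined to C6. The acyl group is built on a cyclobutane, a ring of four carbons. C6 is the ring carbon that bears the carbonyl group, and it also has one hydrogen and two ring neighbours. The right side is two neutral molecules. One is trimethylamine, `C[N:3](C)C`, with N3 uncharged. The other is cyclobutyl isocyanate, `[O:8]=[C:1]=[N:9][CH:6]1CCC1`, in which C1 has two partners, N9 and O8, each joined to it by a double bond, and N9 is singly bonded to the ring at C6.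

Both levels are run on one set of geometries, from B3LYP-D3(BJ)/def2-SVP; reaction energies are differences between the separate, relaxed molecules of the two sides; all energies are electronic energies in the gas phase. At M06-2X/def2-TZVP this step's reaction energy is -17.7 kcal/mol; at ωB97M-V/def2-TZVP it is -16.4 kcal/mol: the reaction energy shifts by +1.3 kcal/mol. For this class (33 counted steps), the median shift is +1.1 kcal/mol, with eight of ten between +0.7 kcal/mol and +1.3 kcal/mol; this step is among those counted and lies at the upper end of that span. For a further step of this class, add 1.1 kcal/mol to its reaction energy at M06-2X/def2-TZVP to estimate the one at ωB97M-V/def2-TZVP, usually to within 0.4 kcal/mol (how far that span reaches from its median); that margin is on the change of level alone. Applied to this step, the rule turns -17.7 kcal/mol into -16.6 kcal/mol (plus 1.1 kcal/mol); the calculation at ωB97M-V/def2-TZVP has -16.4 kcal/mol; the difference, 0.2 kcal/mol, is inside the margin; if the 1.1 kcal/mol is left out, the gap comes to 1.3 kcal/mol.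

How often such an estimate holds was counted on some computed cases of the class; for further cases it may hold less often.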